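Bonds to make and break in `CC(C)O/C=[C:3]1/[CH2:8][C:7](=O)[O:1]1>>CC(C)OC=[C:3]=[CH2:8].O=[C:7]=[O:1]`: C8-C7 breaks, O1-C3 breaks, C8-C3 rises to a double bond, and C7-O1 rises to a double bond. The step drawn here, read from left to right, is a loss of carbon dioxide from a 4-alkylidene beta-lactone to an allene. The four-membered ring of the reactant runs O1, C7, C8, C3 and back to O1. C7 is the lactone carbonyl carbon: it has a double bond to the carbonyl oxygen and single bonds to O1 and C8. C8 is a methylene group with two hydrogens, lying between C7 and C3. C3 bears no hydrogen. Besides O1 and C8, it has an exocyclic double bond to a carbon that carries one hydrogen and the isopropoxy group. Two molecules come out of the one ring. C7 now bears two double bonds to oxygen, one of them to O1, as carbon dioxide. C3 is now the middle carbon of the allene, double-bonded to C8 as well as to the carbon with the isopropoxy group. B3LYP-D3(BJ)/def2-SVP, gas phase, for energies, geometries and harmonic frequencies alike; in this class one molecule passes through the saddle point, and both barriers count from the reactant at its lowest located minimum. The energy that vibrations keep at absolute zero, the zero-point energy, differs between starting point and saddle point: that difference is added to the electronic barrier. A correction of -3.1 kcal/mol leads from this step's barrier of 47.5 kcal/mol in electronic energy to 44.4 kcal/mol with zero-point energy. Four in five of 60 counted steps of the class show a correction from -3.3 kcal/mol to -2.7 kcal/mol, median -3.0 kcal/mol; this step's correction lies inside that range. Taking 3.0 kcal/mol off the electronic barrier of each of these steps gave the one with zero-point energy to within 0.3 kcal/mol in at least four cases in five: the margin to keep. Here: 44.5 kcal/mol with the median correction, 44.4 kcal/mol by the calculation: 0.1 kcal/mol apart, inside the margin.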